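In `CCC(=O)/[C:8](C)=[S+:6]/[O-:4]`, C8 carries a methyl group and a carbonyl carbon that bears an ethyl group, and a double bond joins it to S6. S6 holds a formal positive charge and is bonded to O4, which holds a formal negative charge. In `CC(=O)[C:9]#[CH:3]`, a triple bond joins C3 and C9. C3 bears one hydrogen, and C9 carries an acetyl group, so each of C8 and C9 has a carbonyl group next to it.

The reaction as drawn is `CCC(=O)/[C:8](C)=[S+:6]/[O-:4].CC(=O)[C:9]#[CH:3]>>CCC(=O)[C@:8]1(C)[S:6][O:4][C:9](C(C)=O)=[CH:3]1`. As drawn, from left to right, this step is a 1,3-dipolar cycloaddition of a sulfine (a thiocarbonyl oxide) to an alkyne. This sulfine has two forms, and this step starts from the one with the larger group on carbon across from the oxygen; its barrier and reaction energy count from that form alone.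

Two bonds form, C8-C3 and O4-C9. C8 and O4 are the two ends of the chain C8, S6, O4, and C3 and C9 are the two carbons of the triple bond. C8-S6 drops to a single bond, and C3-C9 goes from a triple to a double bond as drawn. The drawn product holds a ring of five atoms and no formal charges. S6 and O4 remain bonded to each other in it. The methyl group and the ethyl ketone chain stay on C8, the acetyl group stays on C9 and the hydrogen stays on C3.

Now the path, from the reactant end onward. The level is B3LYP-D3(BJ)/def2-SVP in the gas phase, the energies are given in electronic energy and a barrier is counted from the complex of the two partners, unless something else is named. By bond order is meant the Wiberg bond order in the IAO basis, by charge the IAO charge.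

Look to C8-C3 and O4-C9: once 24% of the stretch of the path in which the bonds change lies behind, the electronic energy at B3LYP-D3(BJ)/def2-SVP in the gas phase has come to 19.7 kcal/mol above the complex of the two partners; C8-C3 measures 2.25 Å (bond order 0.24), O4-C9 measures 2.39 Å (0.14).

How high is the barrier on this path? The calculation gives a 21.5 kcal/mol barrier at B3LYP-D3(BJ)/def2-SVP in the gas phase, in electronic energy, above the complex of the two partners. Beside it stands a 27.7 kcal/mol barrier at ωB97M-V/def2-TZVP//B3LYP-D3(BJ)/def2-SVP in the gas phase, in electronic energy, above the complex of the two partners.

Where does the transition state lie? The transition state is reached at 35% of the stretch of the path in which the bonds change. Judged by how far the bond changes have come at the transition state, 32% on average (under 40% early, over 60% late), the transition state is early; the per cent of the stretch says where it lies on the way, which is another measure.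

Which of the two new bonds has come further at the transition state? At the transition state, O4-C9 is less advanced than C8-C3.

Do C8-C3 and O4-C9 change together or one after the other? Along the path C8-C3 changes before O4-C9. On the stretch itself, C8-C3 is half changed at 40% of the stretch of the path in which the bonds change, and O4-C9 is half changed at 60% of that stretch. The path has a single stage.

Back to C8-C3 and O4-C9: once 98% of the stretch of the path in which the bonds change lies behind, the electronic energy at B3LYP-D3(BJ)/def2-SVP in the gas phase has come to 30.4 kcal/mol below the complex of the two partners; C8-C3 measures 1.55 Å (bond order 0.96), O4-C9 measures 1.44 Å (0.98). From the point at 98% of that stretch the energy has 22.1 kcal/mol yet to fall to the minimum at the product end of the path. For the step as drawn, the calculation finds a -52.5 kcal/mol reaction energy at B3LYP-D3(BJ)/def2-SVP in the gas phase, in electronic energy, between the minima at the two ends of the path. Oxidised sulfur needs a larger basis than def2-SVP. With the geometries unchanged, a better level, ωB97M-V/def2-TZVP, gives this step a reaction energy of -45.8 kcal/mol.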